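`[H]/[N:4]=[CH:5]/NC.C[NH:1][CH:7]=O`

A methylamino group sits on C5 and a methyl group on N1 in the reaction as drawn, `[H]/[N:4]=[CH:5]/NC.C[NH:1][CH:7]=O>>CN[CH:5]([NH:4][NH:1]C)[CH:7]=O`. In this step a carbon-carbon bond forms, a nitrogen-nitrogen bond forms, a carbon-nitrogen bond breaks and a carbon-nitrogen double bond becomes a single bond; the steps of its class, steps that start from two molecules, taken from a public data set and computed anew, all share this pattern of bonds between the same elements. The class takes in which changing bonds share an atom and leaves out all else in a structure; in size the members go up to 10 non-hydrogen atoms. The molecule `[H]/[N:4]=[CH:5]/NC` is an amidine: N4 carries one hydrogen, C5 carries another, and a double bond joins the two atoms. The molecule `C[NH:1][CH:7]=O` is a formamide, in which N1 carries a hydrogen of its own and C7 carries a hydrogen and the carbonyl oxygen. Four atoms take part, two from each molecule: N1 and C7 from the formamide, N4 and C5 from the amidine. The bond N1-C7 breaks. The two ends of that bond add across the double bond of the amidine: C7 forms a new bond to C5, N1 forms a new bond to N4, and C5-N4 drops to a single bond. At the saddle point the reacting atoms form a ring of four atoms, N1, N4, C5 and C7. The product `CN[CH:5]([NH:4][NH:1]C)[CH:7]=O` is an open chain: C5 now bears a formyl group, and the new nitrogen-nitrogen bond links N4, with its hydrogen, to N1, with its methyl group and hydrogen. Electronic energies in the gas phase, barriers from the separated molecules; both levels on geometries from B3LYP-D3(BJ)/def2-SVP. At B3LYP-D3(BJ)/def2-SVP this step's barrier is 91.6 kcal/mol, at ωB97M-V/def2-TZVP 96.9 kcal/mol: a move by +5.3 kcal/mol. In its class, 44 steps computed alike, the same change comes to +6.7 kcal/mol in the median and to between +4.8 kcal/mol and +9.7 kcal/mol in eight of ten: this step lies inside that span. For a next step computed alike expect the barrier at ωB97M-V/def2-TZVP within 3.0 kcal/mol of its barrier at B3LYP-D3(BJ)/def2-SVP plus the class's median: the sum lay that near in eight of ten or more of the steps counted. 5.3 kcal/mol is this step's miss with nothing added, 1.4 kcal/mol its miss with the median added (91.6 kcal/mol gives 98.3 kcal/mol, against 96.9 kcal/mol at ωB97M-V/def2-TZVP); the second is within the allowance. This step belongs to the 44 steps counted.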